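Question: in `Cl[C:1]1=[CH:9]C[CH:5]=[CH:4]1.N#C[C:7]#[CH:8]>>N#C[C:7]1=[CH:8][C@H:5]2C[C@@H:9]1[C:1](Cl)=[CH:4]2`, which bonds change between which atoms, and what margin goes with the barrier of a further reaction of this class?

The step drawn here, read from left to right, is a Diels-Alder reaction with an alkyne as the dienophile.

Two bonds have to be made, C9-C7 and C5-C8, and no bond is broken outright; C1-C4, C9-C1, C4-C5 and C7-C8 change their order only. The diene is `Cl[C:1]1=[CH:9]C[CH:5]=[CH:4]1`, a five-membered carbon ring. Its two double bonds are C9-C1 and C4-C5, joined through the single bond C1-C4, and one methylene carbon links C9 and C5, the two ends of the diene, to close the ring. C1, an inner carbon of the diene, bears the chlorine, while C4, C5 and C9 each bear one hydrogen. The dienophile is `[CH:8]#[C:7]C#N`: C7 and C8 are joined by a triple bond, C7 bears the cyano group and C8 bears one hydrogen. Neither molecule has two like ends. C9 stands next to the chlorine-bearing carbon and C5 next to C4; C7 carries the cyano group and C8 does not. As drawn, C7 bonds to C9, and C8 bonds to C5. At the saddle point the reacting atoms C9, C1, C4, C5, C8 and C7 form a ring of six atoms. C1-C4 rises to a double bond, while C9-C1 and C4-C5 each drop to a single bond. C7-C8, a triple bond in the alkyne, is a double bond in the product.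

The product `N#C[C:7]1=[CH:8][C@@H:5]2[CH:4]=[C:1](Cl)[C@H:9]1C2` is bicyclic. C9 and C5 are now bridgeheads and stereocentres, and a new five-membered ring runs through C9, C7, C8, C5 and the methylene carbon. The chlorine now stands on the new double bond C1-C4, and the cyano group on C7-C8.

In this class two molecules meet at the saddle point; level, geometries and harmonic frequencies: B3LYP-D3(BJ)/def2-SVP; ideal gases, 298.15 K, 1 atm each; barriers count from the separated molecules. Added here are the changes in zero-point energy and thermal enthalpy and the entropy term, which is minus the temperature times the change in entropy. The barrier goes from 11.3 kcal/mol in electronic energy to 23.5 kcal/mol in free energy: by +12.2 kcal/mol. Two molecules become one unit at the saddle point, so free motion turns into vibration: the entropy term alone comes to +11.7 kcal/mol. Four in five of 78 counted reactions of the class show a correction from +11.3 kcal/mol to +12.6 kcal/mol, median +12.2 kcal/mol; here it lies inside that range. Among these reactions a correction of +12.2 kcal/mol brought the electronic barrier to the one in free energy, within a margin of 0.9 kcal/mol, in at least four cases in five. Here: 23.5 kcal/mol by the sum, 23.5 kcal/mol by the calculation: 0.0 kcal/mol apart, inside the margin.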